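`CC[C:1]#[N+:3][N-:5]C.COC[C:8]#[CH:7]`

What changes in this ring-forming reaction when the ethyl group on the alkyne is replaced by a methoxymethyl group?

Start with what stays the same. In both reactions the partner of the alkyne is `CC[C:1]#[N+:3][N-:5]C`, with an ethyl group on C1 and a methyl group on N5. In both, the alkyne has its terminal hydrogen on C7, and the same two bonds form, C1-C8 and N5-C7. Here is the reaction of the methoxymethyl member as drawn: `CC[C:1]#[N+:3][N-:5]C.COC[C:8]#[CH:7]>>CC[c:1]1[n:3][n:5](C)[cH:7][c:8]1COC`. Its product `CCc1nn(C)cc1COC` has a five-membered ring, and so does the product of the ethyl member.

The one difference is the group on C8. The alkyne is `[CH:7]#[C:8]COC` in the methoxymethyl member and `[CH:7]#[C:8]CC` in the ethyl member. That group stands directly on a reacting atom: C1-C8 forms at C8. C7 is the neighbouring alkyne carbon, and N5-C7 forms there.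

Two questions are open. What does the swap do to the barrier? And how far has each new bond come at the transition state, C1-C8 at the changed carbon and N5-C7 at its neighbour?

Begin with the energies. Unless something else is named, barriers are counted from the separated molecules and given in electronic energy, in the gas phase, at ωB97M-V/def2-TZVP//B3LYP-D3(BJ)/def2-SVP. Now the barrier itself: from the methoxymethyl member to the ethyl member the barrier in electronic energy above the separated molecules at ωB97M-V/def2-TZVP//B3LYP-D3(BJ)/def2-SVP in the gas phase goes up by 3.6 kcal/mol, from 5.0 kcal/mol to 8.6 kcal/mol.

Next, look inside each transition state. Bond orders are Wiberg bond orders in the IAO basis and charges are IAO charges, at B3LYP-D3(BJ)/def2-SVP. Take the two new bonds in each member: C1-C8 and N5-C7 are about equally far along at the transition state of the methoxymethyl member, and at the transition state of the ethyl member, C1-C8 and N5-C7 are about equally far along. Where do these structures stand on the path? The transition state is early in both members.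

Then turn to the carbon that carries the group: the charge on C8 at the transition state of the methoxymethyl member, -0.09 e, is more negative than that at the transition state of the ethyl member, -0.06 e. What about the other reacting atoms and the overall progress of the bonds? The two members are about the same in the mean share of their change in bond order that the two forming bonds have made, the charge on C1, the charge on N5, the charge on C7 and the synchronicity, all at the transition state.

Where does each step end? The reaction energy in electronic energy between the separate, relaxed molecules of the two sides at ωB97M-V/def2-TZVP//B3LYP-D3(BJ)/def2-SVP in the gas phase for the ethyl member, -110.9 kcal/mol, is higher than that for the methoxymethyl member, -114.6 kcal/mol.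

Finally, set this beside the first pair of barriers: the barrier in electronic energy above the separated molecules at B3LYP-D3(BJ)/def2-SVP in the gas phase for the methoxymethyl member, 1.2 kcal/mol, is lower than that for the ethyl member, 5.4 kcal/mol.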